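`CO[c:5]1[cH:4][cH:3]oc(=O)[cH:9]1.CO[C:2]#[C:8]C>>CO[C:5]1=[CH:4][C@@H:3]2OC(=O)[C@H:9]1[C:8](C)=[C:2]2OC`

`O=c1o[cH:3][cH:4][c:5](C(F)(F)F)[cH:9]1.CO[C:2]#[C:8]C>>CO[C:2]1=[C:8](C)[C@@H:9]2C(=O)O[C@H:3]1[CH:4]=[C:5]2C(F)(F)F`

One class holds both reactions shown: taken from left to right as drawn, either one is a Diels-Alder reaction of a 2-pyrone with an alkyne.

One group separates the two reactions: the methoxy member has a methoxy group on C5 of the pyrone, and the trifluoromethyl member has a trifluoromethyl group there. Each left-hand side holds two molecules. One is the six-membered pyrone ring, in which the ring oxygen joins C3 to the carbonyl carbon and C9 is bonded to that same carbonyl carbon. The other is the alkyne, the same molecule in both members, with a methoxy group on C2 and a methyl group on C8. Each right-hand side holds one bicyclic molecule, in which the ring oxygen and the carbonyl carbon form a bridge between C3 and C9.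

Two bonds form in both members: C9-C8 and C3-C2. No bond between any two atoms is gone outright. C8-C2 is a triple bond on the left-hand side and a double bond on the right-hand side. C9-C5 drops to a single bond, C4-C3 drops to a single bond, and C5-C4 rises to a double bond.

The changed group sits on C5 on both sides, so it stands directly on an atom whose bonds change. That atom is bonded to C9, where one new bond forms. C4 lies between C5 and C3, where the other new bond forms.

A difference of 1.0 kcal/mol or less is too close to call; above that, the lower reaction energy is the more negative or less positive one; a reaction energy is, for both members, the difference between the separate, relaxed molecules of the two sides, left-hand side subtracted from right-hand side; reactants and products keep their gas-phase structures, and the solvent model is applied to these in a single-point calculation; only the medium changes; the reaction energies stay electronic and at B3LYP-D3(BJ)/def2-SVP.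

The methoxy member has a reaction energy of -39.8 kcal/mol in the gas phase, the trifluoromethyl member one of -45.0 kcal/mol; the difference comes to 5.2 kcal/mol, and the lower value belongs to the trifluoromethyl member.

In a conductor-like polarizable continuum model of toluene the reaction energy of the methoxy member is -38.5 kcal/mol and that of the trifluoromethyl member -44.3 kcal/mol; the difference comes to 5.8 kcal/mol, and the lower value belongs to the trifluoromethyl member.

On paper, the trifluoromethyl member's reaction forwards and the methoxy member's backwards add up to an exchange, whose energy is the trifluoromethyl member's reaction energy less the methoxy member's.

The step from the gas phase to the conductor-like model of toluene changes the reaction energy of the methoxy member by +1.3 kcal/mol and that of the trifluoromethyl member by +0.7 kcal/mol; with its sign, the difference is -5.2 kcal/mol before and -5.8 kcal/mol after the change, 0.6 kcal/mol apart.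

From 315 reactions of this class 533 pairs were formed and counted: the median shift of a reaction energy is 1.1 kcal/mol in size, the median change of a difference 0.3 kcal/mol; eight in ten differences change by 0.5 kcal/mol or less; a lower member is named in the gas phase in 414 pairs; in the conductor-like model of toluene that member stays lower in 395, gives way in none, and the call is too close in 19; this pair is part of that count.

If a further pair from the class is to be judged, the difference in the gas phase is kept as the estimate in the conductor-like model of toluene, with 0.5 kcal/mol either way covering eight cases out of ten; in 395 of the 414 ranked pairs the lower member stays the same; one reaction energy alone shifts by 1.1 kcal/mol in the median, at least double the 0.3 kcal/mol of a difference; the 0.5 kcal/mol reflects how the differences scatter, not how accurate the continuum model is.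

Carried over unchanged, this pair's difference would be off by 0.6 kcal/mol, outside the 0.5 kcal/mol allowed; the trifluoromethyl member stays the lower member, in the gas phase and in the conductor-like model of toluene.

How often such an estimate holds was counted on some computed cases of the class; for further cases it may hold less often.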